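Picture what the forecaster had in front of it: you get the drawn structures, the list of bonds that change, the level and the medium, and no number at all. The reactant is `[H]/N=[C:2](/[CH:5]=[C:1](N)N)[CH2:7]C` and the product is `C[CH2:7][C:1](N)(N)[CH:5]=[C:2]=N`. Read them side by side. In the reactant the ethyl carbon C7 is bonded to C2, the carbon that also carries the imine nitrogen. In the product C7 is bonded to C1, the carbon with the two amino groups. So C7-C2 breaks and C7-C1 forms. What holds the two carbons in one frame? C5, which is bonded to both, so the reacting atoms C7, C2, C5 and C1 make a ring of four atoms at the transition state.

How did the forecaster get from there to a barrier? The forecaster reasoned that a shift of a saturated alkyl carbon from one terminus of a three-carbon frame to the other is electronically disfavoured. It reasoned that the migrating carbon could not keep good bonding to both termini at once. The forecaster thought that the push of the amino lone pairs toward the imine nitrogen would soften the climb somewhat, and it expected the ethyl group to bring no stabilising help of its own.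

And the geometry? The forecaster pictured C7 bridged roughly symmetrically over the frame. It expected the breaking bond to be stretched and the forming bond to be slightly longer than that. The forecaster judged that the product should lie above the reactant, but its guess for the position of the transition state was central.

Now the calculation, geometry before energy. The saddle point has 2.35 Å for C7-C1 and 2.20 Å for C7-C2 at the transition state. To ask how far each bond has changed you need a convention: charges are IAO charges and bond orders are Wiberg bond orders in the IAO basis, at B3LYP-D3(BJ)/def2-SVP on the data set's geometries. On how far each has come: C7-C1 stands at 29% of its change in bond order at the transition state, and C7-C2 stands at 64% of its change in bond order. The calculation also gives a synchronicity of 0.62 at the transition state.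

Then the energies, and here too a convention comes in: what follows is electronic energy at B3LYP-D3/TZVP in the gas phase wherever nothing else is named, with each barrier counted from the reactant as the data set optimised it on its own. The energies are the RGD1 data set's own, at B3LYP-D3/TZVP; the set assigned the saddle point to this reaction with a trained classifier and reports no path followed from it at a DFT level; bond orders and charges are ours, at B3LYP-D3(BJ)/def2-SVP on the data set's geometries. For the forward step the calculation gives a barrier of 87.7 kcal/mol in electronic energy at B3LYP-D3/TZVP in the gas phase (above the reactant as the data set optimised it on its own). Between the two sides it gives a reaction energy of 29.4 kcal/mol in electronic energy at B3LYP-D3/TZVP in the gas phase (between the molecules of the two sides, each as the data set optimised it on its own). For the way back it gives a reverse barrier of 58.3 kcal/mol in electronic energy at B3LYP-D3/TZVP in the gas phase (above the product as the data set optimised it on its own).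

What became of each guess? On the height of the climb: the blind forecast of 54.0 kcal/mol for the barrier in electronic energy at B3LYP-D3/TZVP in the gas phase (above the reactant as the data set optimised it on its own) came out 33.7 kcal/mol too low. On the forming bond: the blind forecast of 2.12 Å for C7-C1 at the transition state came out 0.23 Å too short. On the breaking bond: the forecast of 2.02 Å for C7-C2 came out 0.18 Å too short. On where the saddle point stands between the two sides: the blind forecast that the transition state would be central holds: the saddle point is central.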